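Look first at what sits around the reacting atoms, and take the reaction as drawn: `CC(=O)OCc1cc[n:2][c:3]([N:6]=[N+:1]=[N-:7])c1>>CC(=O)OCc1cc[n:2]2[c:3](c1)[n:6][n:1][n:7]2`. On the left you have a pyridine ring. Its nitrogen, N2, bears no substituent. Right next to it stands C3, and C3 carries the azide group through N6. So the azide and the ring nitrogen are neighbours. What else is on the ring? An acetoxymethyl group, on the ring carbon across from N2, with one ring carbon between it and C3. None of its bonds changes in this step.

Now walk along the azide. N6 is bonded to C3, N1 is the central nitrogen with a formal plus charge, and N7 is the end nitrogen with a formal minus charge. What can the end of that chain reach? Go from N7 through N1, N6 and C3 to N2 and you have a chain of five atoms, so joining its two ends closes a ring. That is what the right-hand side shows. N2-N7 forms and nothing leaves: the product holds the same atoms as the reactant, and no bond is broken.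

What do you get? A five-membered tetrazole ring, with four nitrogens and one carbon, fused to the six-membered pyridine ring. As drawn, the formal charges of the azide are gone, and N2 has three bonds to ring atoms.

How high is the pass from the azide to the fused ring? No structure was relaxed in a solvent: each number there rests on single points at the gas-phase geometries and is set against the gas phase; energies are electronic, at B3LYP-D3(BJ)/def2-SVP, the barrier counted from the minimum at the reactant end of the path; 0.5 kcal/mol or less counts as about the same. For this ring closure the calculation finds a barrier of 20.5 kcal/mol in the gas phase. The two ends of that path are the azide and the fused ring drawn above. Acetonitrile lowers the barrier by 1.5 kcal/mol in the conductor-like model and lowers it by 2.3 kcal/mol in SMD. Toluene lowers the barrier by 0.8 kcal/mol in the conductor-like model and lowers it by 1.5 kcal/mol in SMD. Acetonitrile leaves the barrier 0.7 kcal/mol below where toluene leaves it, both in the conductor-like model. By charge is meant the IAO charge. The labelled atoms are the ring nitrogen N2, the ring carbon C3 and the three azide nitrogens N6, N1 and N7, and at them N2-N7 forms, C3-N6 gains double-bond character and N1-N7 changes its bond order. At the transition state the labelled atoms bear 0.37 e less charge, signs aside, than at the reactant end of the path. In every 100 steps computed alike whose labelled atoms bear over 0.10 e less charge, signs aside, at the transition state, acetonitrile in the conductor-like model lowers the barrier in 31, raises it in 33 and leaves it about the same in 36: this step belongs to the 31 with the lower barrier; in SMD acetonitrile lowers this step's barrier.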